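In `N#CC[C:3]1=[C:2](C(F)(F)F)[CH2:8][S:7](=O)(=O)[CH2:6]1>>N#CC[C:3]([C:2](C(F)(F)F)=[CH2:8])=[CH2:6].O=[S:7]=O` the bonds C8-S7 and C6-S7 break, the ring opens, and S7 leaves with its two oxygens as a separate molecule of sulfur dioxide. The starting molecule is a neutral cyclic sulfone with a five-membered ring. Its ring runs from the sulfur S7, which carries two oxygens by double bonds, through the methylene carbon C8 to C2, across the ring's one carbon-carbon double bond to C3, and through the methylene carbon C6 back to S7. C2 bears a trifluoromethyl group and has C8 as its neighbour in the ring. C3 bears a cyanomethyl group, a methylene carbon that ends in a cyano group, and has C6 as its neighbour in the ring. Neither C2 nor C3 carries a hydrogen, and each of C8 and C6 carries two. In the organic product, an open-chain diene, C8-C2 rises to a double bond, C3-C6 rises to a double bond, and C2-C3 drops to a single bond. C8 and C6 are now terminal methylene ends, each bonded to carbon alone.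

The numbers of 32 reactions of our own computing, each, as drawn, a cheletropic loss of sulfur dioxide from a 3-sulfolene to a diene, stand together on a card (a summary in numbers, counted over reactions of one class) of this reaction's class; they all start from a 3,4-disubstituted 3-sulfolene with a methoxy, methoxycarbonyl, phenyl or trifluoromethyl group on a double-bond carbon of the ring; they have 14 to 20 non-hydrogen atoms in all. From member to member of the card the group on the other double-bond carbon changes. The level is ωB97M-V/def2-TZVP//B3LYP-D3(BJ)/def2-SVP in the gas phase, the energies are electronic, and a barrier counts from the minimum at the reactant end of the path. With 33.7 kcal/mol as their median, eight of ten of the card's barriers fall between 33.2 kcal/mol and 35.6 kcal/mol. Estimating each member by the median of all the others gives a mean absolute error of 1.3 kcal/mol, and 81% of the members come out within two kcal/mol. Made without this reaction, the estimate is 33.7 kcal/mol. The calculation on this reaction itself puts the barrier at 33.5 kcal/mol. Held against the range that eight in ten of the card's barriers fill, this barrier lies inside it. The estimate is 0.2 kcal/mol too high; this miss is smaller than the card's mean error, 1.3 kcal/mol. The two breaking bonds go by length on the card: the shorter of each reaction with the shorter ones, the longer with the longer; at the saddle point, for the shorter breaking bond (C6-S7 here) the card's middle eight tenths run from 2.09 Å to 2.30 Å, the card's estimate is 2.22 Å, the calculated length 2.23 Å; for the longer breaking bond (C8-S7 here) the card's middle eight tenths run from 2.35 Å to 2.45 Å, the card's estimate is 2.41 Å, the calculated length 2.38 Å.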